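Student: In `[H]/N=C(/NC)NC(=C)C`, how does the isopropenyl group get from one nitrogen to the other, and how high is the hill on the way?

Tutor: Start with what the drawing shows. The labelled reactant is `[H]/N=[C:3](\[NH:2][C:9](=C)C)[NH:4]C`. C3 is the central carbon, and three nitrogens sit on it: an imine nitrogen with one hydrogen, N2 and N4. N2 carries a hydrogen and C9, the inner carbon of the isopropenyl group, which also holds a methyl group and a terminal methylene. N4 carries a hydrogen and a methyl group. In the product `[H]/N=[C:3](\[NH-:2])[N@@H+:4](C)[C:9](=C)C` N4 keeps both of these and has C9 as well, so it is drawn with a positive charge, and N2 keeps only its hydrogen and is drawn with a negative charge. Two bonds change in the drawing. N4-C9 forms. N2-C9 breaks. The atoms N2, C3, N4 and C9 make up a ring of four atoms at the transition state.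

A forecaster who saw only the structures reasoned as follows. It reasoned that a carbon passing between two nitrogens held on one carbon could keep good overlap with neither. It expected the charge separation of the product to be costly with no medium around it, and it expected the barrier to be high on both counts. The forecaster argued that a product lying high in energy should pull the transition state toward itself, so the transition state should be late. It thought that N2-C9 would have to stretch before C9 could reach N4, so the breaking should run ahead of the forming. The forecaster pictured no intermediate and expected one continuous stage.

Now walk along the path. Two conventions come in at this point: what follows is electronic energy at B3LYP-D3(BJ)/def2-SVP in the gas phase wherever nothing else is named, with each barrier counted from the minimum at the reactant end of the path, and by bond order is meant the Wiberg bond order in the IAO basis, by charge the IAO charge.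

Look at C9 in the middle of the stretch and ask how it is held by each nitrogen: at 50% of the stretch of the path in which the bonds change the electronic energy at B3LYP-D3(BJ)/def2-SVP in the gas phase is 55.5 kcal/mol above the minimum at the reactant end of the path, with N4-C9 at 1.89 Å (bond order 0.33), N2-C9 at 1.58 Å (0.86).

Where is the top of the hill? The calculation places it so that the transition state lies at 68% of the stretch of the path in which the bonds change. The climb comes out as a barrier of 67.8 kcal/mol in electronic energy above the minimum at the reactant end of the path at B3LYP-D3(BJ)/def2-SVP in the gas phase. On the same geometries the calculation gives a barrier of 65.8 kcal/mol in electronic energy above the minimum at the reactant end of the path at ωB97M-V/def2-TZVP//B3LYP-D3(BJ)/def2-SVP in the gas phase. On the height, the blind forecast of 55.0 kcal/mol for the barrier in electronic energy above the minimum at the reactant end of the path at B3LYP-D3(BJ)/def2-SVP in the gas phase came out 12.8 kcal/mol too low.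

Next, look at the same two contacts of C9 just past the top: at 75% of the stretch of the path in which the bonds change the electronic energy at B3LYP-D3(BJ)/def2-SVP in the gas phase is 65.6 kcal/mol above the minimum at the reactant end of the path, with N4-C9 at 1.62 Å (bond order 0.78), N2-C9 at 1.87 Å (0.40).

What about the placement of the transition state among the bond changes? Here the blind forecast that the transition state would be late does not hold: judged by how far the bond changes have come, the transition state is central.

Do the two bonds at C9 change one after the other? The calculation says that N4-C9 is half changed at 58% of the stretch of the path in which the bonds change, and that N2-C9 is half changed at 68% of that stretch. On the sequence, the blind forecast that N2-C9 would change before N4-C9 along the path has the numbers leaning against it: they put N4-C9 ahead, though not by enough on every measure for a firm call.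

And the shape of the path as a whole? There the forecast that the path would run in one stage holds: the path runs in one stage.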